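What happens at the reacting atoms of the step below, and how far along its path does its saddle point lie among the steps of its class?

The groups on and next to the reacting atoms can be read off the reaction as drawn: `CC(C)(O[Si](C)(C)C)[CH:3]=[O+:1][BH3-:8]>>CC(C)(O[Si](C)(C)C)[CH2:3][O:1][BH2:8]`. The reactant `[BH3-:8][O+:1]=[CH:3]C(C)(C)O[Si](C)(C)C` is built around C3, which carries one hydrogen, is joined to O1 by a double bond and has one carbon neighbour, a carbon with no hydrogen on it. That neighbour bears two methyl groups and a trimethylsilyloxy group, whose oxygen links it to a silicon with three methyl groups of its own. O1 carries a formal positive charge and is bonded to B8, which carries a formal negative charge and three hydrogens, H8 among them. The product `[BH2:8][O:1][CH2:3]C(C)(C)O[Si](C)(C)C` has no formal charges. In it C3 carries two hydrogens, the former H8 among them, and O1 links C3 to B8, which now has two hydrogens. The carbon next to C3, with its methyl groups and its trimethylsilyloxy group, is drawn alike on both sides, and so is the silicon with its methyl groups.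

As drawn, from left to right, this step is a hydride shift from boron to carbon in the Lewis adduct of a borane and a carbonyl compound.

One bond forms and one breaks as drawn. H8 leaves B8, so the B8-H8 bond breaks, and the new bond H8-C3 forms at the carbon of the carbon-oxygen double bond. C3-O1 drops to a single bond in the same step. The bond between B8 and O1 is drawn single on both sides. The formal charges on O1 and B8 are gone in the product, where O1 has two single bonds, one to C3 and one to B8, and B8 has three single bonds, two to hydrogen and one to O1. C3 goes from three neighbours to four: O1, the neighbouring carbon and two hydrogens. H8 thus starts on boron and ends on carbon, and both of these atoms are bonded to O1 at each end of the step.

Counted from the minimum at the reactant end of the path, the energies are electronic, at B3LYP-D3(BJ)/def2-SVP in the gas phase; how far a bond has come is measured by the share made of its change in Wiberg bond order from end to end of the path. 15.6 kcal/mol up to the saddle point, -37.2 kcal/mol from end to end of the path. The saddle point in numbers: H8-C3 2.10 Å (bond order 0.06) and B8-H8 1.24 Å (bond order 0.88). On the mean the two forming and breaking bonds have come 6% of their way at the saddle point; the 238 steps of its class computed alike show a median of 9%, eight of ten between 5% and 13%: this step lies at the lower edge of that span, within a point of its end. Cut in two at their median reaction energy, -37.7 kcal/mol, these steps part so: the more downhill half has its saddle points at a median of 11%, the other half at 8%: 3 points apart, the more downhill half the further along, but step by step the tie is weak (a correlation of -0.25 between reaction energy and progress; short of -0.50): in this class the two halves do not part clearly; this step is of the less downhill half. Taken class by class, 167 classes computed alike: the classes' saddle points lie at a median of 26% in the third with the most downhill median reaction energies (-107.9 kcal/mol to -35.0 kcal/mol), 39% in the middle third, 51% in the third at the uphill end (-7.8 kcal/mol to +38.4 kcal/mol); this step's class, at -37.7 kcal/mol, belongs to the first third; for related steps textbooks know this direction, the more downhill the earlier the saddle point, as the Hammond postulate; inside this step's own class, as said, the halves do not show it. Within 4 points of the median of this step's class: there lie eight of ten or more of its steps, and so much a next step of the class has to allow for.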